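Look at the two starting materials side by side, and find the single change. The methyl member is `C=[C:8](/[C:7](C)=[CH:6]\C)[NH2:4]`; the hydrogen member is `C=[C:8](/[CH:7]=[CH:6]\C)[NH2:4]`. The only thing that varies is the group on C7: a methyl group in one, a hydrogen in the other. Where does C7 sit? It stands between C8, which carries the amino nitrogen N4, and C6, the carbon that the nitrogen attacks.

Now read the step off the drawing for the methyl member: `C=[C:8](/[C:7](C)=[CH:6]\C)[NH2:4]>>C=[C:8]1[C-:7](C)[C@H:6](C)[NH2+:4]1`. One new bond, N4-C6, forms, and with it a ring of four atoms closes: N4, C6, C7 and C8. In the product as drawn, N4 carries a formal positive charge and C7 a formal negative one. You see, then, that the varied group stands directly on the atom that ends up with the formal negative charge, and next to the carbon that receives the nitrogen.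

That leaves you with several questions. How high is the climb to such a ring? Does the group on C7 change it? Where along the path does the transition state lie, and where does the step end?

You need a convention for the energies: barriers are counted from the minimum at the reactant end of the path; unless something else is named they are given in electronic energy, in the gas phase, at ωB97M-V/def2-TZVP//B3LYP-D3(BJ)/def2-SVP. Start with the effect of the change. The calculation gives that the barrier in electronic energy above the minimum at the reactant end of the path at ωB97M-V/def2-TZVP//B3LYP-D3(BJ)/def2-SVP in the gas phase of the methyl member and that of the hydrogen member lie 0.4 kcal/mol apart, which counts as about the same. And the two values themselves? According to the calculation, the barrier in electronic energy above the minimum at the reactant end of the path at ωB97M-V/def2-TZVP//B3LYP-D3(BJ)/def2-SVP in the gas phase for the hydrogen member, 69.4 kcal/mol, and that for the methyl member, 69.0 kcal/mol, are about the same.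

Next, the transition state, where the reacting atoms form the ring of four. As for its position on the path, the transition state is late in both members. What about the two atoms that are joining up? A word on terms: by bond order is meant the Wiberg bond order in the IAO basis, by charge the IAO charge, at B3LYP-D3(BJ)/def2-SVP. For the ends of the N4-C6 bond the calculation finds that the two members are about the same in the charge on C6 and the charge on N4, all at the transition state.

Where does the step end? The calculation gives that the reaction energy in electronic energy between the minima at the two ends of the path at ωB97M-V/def2-TZVP//B3LYP-D3(BJ)/def2-SVP in the gas phase for the hydrogen member, 58.1 kcal/mol, and that for the methyl member, 58.0 kcal/mol, are about the same.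

One more look, now with the energies taken where the geometries were found. There the calculation gives a barrier of 67.8 kcal/mol in electronic energy above the minimum at the reactant end of the path at B3LYP-D3(BJ)/def2-SVP in the gas phase for the methyl member. Beside it, the calculation gives a barrier of 70.3 kcal/mol in electronic energy above the minimum at the reactant end of the path at B3LYP-D3(BJ)/def2-SVP in the gas phase for the hydrogen member.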